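Which groups sit on the reacting atoms of `CCOc1ccc(-[c:4]2[n:3][s:1][c:6](=O)[o:5]2)cc1>>CCOc1ccc([C:4]#[N+:3][S-:1])cc1.O=[C:6]=[O:5]`? C4 carries a phenyl ring with an ethoxy group para to the point of attachment, and C6 carries a carbonyl oxygen outside the five-membered ring. The step drawn here, read from left to right, is a loss of carbon dioxide from a 1,3,4-oxathiazol-2-one to a nitrile sulfide.

Take the left side now, the reactant `CCOc1ccc(-[c:4]2[n:3][s:1][c:6](=O)[o:5]2)cc1`. What is in its ring? You walk through C4, N3, S1, C6 and O5, and O5 is bonded back to C4. That gives you one atom each of nitrogen, sulfur and oxygen, plus two carbons. C4 stands between N3 and O5, while C6 stands between S1 and O5.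

What stands on the right? You have two separate molecules. One is the nitrile sulfide `CCOc1ccc([C:4]#[N+:3][S-:1])cc1`, an open chain of C4, N3 and S1 with the aryl group on C4. N3 bears a formal positive charge, and S1 bears a formal negative charge at the end of the chain. The other is carbon dioxide, `O=[C:6]=[O:5]`, in which C6 stands between O5 and the former carbonyl oxygen.

Which bonds are gone? Two bonds break: C4-O5 breaks, and S1-C6 breaks. Which bonds are new? No pair of atoms that stood apart on the left is joined on the right. What you draw differently is the bond order. C4-N3 is a double bond in the ring as you draw it, and it rises to a triple bond in the nitrile sulfide. C6-O5 is a single bond in the ring, and it rises to a double bond in carbon dioxide.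

The comparison is of electronic energies in the gas phase; the geometries come from B3LYP-D3(BJ)/def2-SVP and stay the same at both levels; a reaction energy is the difference between the separate, relaxed molecules of the two sides. From B3LYP/def2-SVP to B3LYP-D3(BJ)/def2-SVP this step's reaction energy goes from 8.4 kcal/mol to 13.9 kcal/mol: a shift of +5.5 kcal/mol. For this class (261 counted steps), the shift has its median at +4.8 kcal/mol; +4.5 kcal/mol to +5.3 kcal/mol holds eight of ten; this step is among those counted and lies over that span. On a further step of the class, the reaction energy at B3LYP-D3(BJ)/def2-SVP is estimated as the one at B3LYP/def2-SVP plus 4.8 kcal/mol, usually to within 0.5 kcal/mol (how far the span above reaches from its median); it is the shift's spread that the margin measures: how near either level comes to the true value is another matter. This step by the rule: 8.4 kcal/mol plus 4.8 kcal/mol comes to 13.2 kcal/mol; the calculation at B3LYP-D3(BJ)/def2-SVP has 13.9 kcal/mol; 0.7 kcal/mol apart, outside the margin.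

How often such an estimate holds was counted on some computed cases of the class; for further cases it may hold less often.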